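In the step `C=[CH:7][C:9](C)([OH:8])[N:1](C)[C:3](N)=[O:5]>>C=[CH:7][C:3](N)([OH:5])[N:1](C)[C:9](C)=[O:8]`, which bonds change, how far is the barrier corrected, and what margin applies to a further step of the same kind? C3-C7 and O5-H8 have to be made; C9-C7 and O8-H8 have to be broken. The steps classed with this one are steps that start from one molecule, taken from two public data sets and computed anew; they share one pattern of bonds with it: a carbon-carbon bond forms, a hydrogen-oxygen bond forms, a carbon-carbon bond breaks, a hydrogen-oxygen bond breaks, a carbon-oxygen single bond becomes a double bond and a carbon-oxygen double bond becomes a single bond. Of a structure only the changing bonds, and which of them have an atom in common, decide on membership; 10 non-hydrogen atoms is the largest member's size.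

The reactant is a urea: C3 is the carbonyl carbon, double-bonded to O5, and it carries an amino group and N1. N1 bears a methyl group and links C3 to C9. C9 is a saturated carbon with four neighbours: N1, a methyl group, the hydroxyl oxygen O8 and C7, the inner carbon of a vinyl group. H8 is the hydroxyl hydrogen on O8, and C9, with a hydroxyl group and a nitrogen on the one carbon, is a hemiaminal centre. C3 and C9 are the two carbons that exchange the vinyl group, and O5 and O8 are the two oxygens that exchange H8. C9-O8 rises to a double bond and C3-O5 drops to a single bond. The product bears on C3 the vinyl group, a hydroxyl group made of O5 and the former H8, the amino group and N1, and C9 with its methyl group and O8 is now an acetyl group on N1. At the saddle point six of the seven named atoms form a ring, and the seventh lies outside it.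

In this class one molecule passes through the saddle point; level, geometries and harmonic frequencies: B3LYP-D3(BJ)/def2-SVP, gas phase; both barriers count from the minimum at the reactant end of the path. The zero-point energy is the vibrational energy left at absolute zero; the saddle point's share less the starting point's is added to the electronic barrier. The electronic barrier of this step, 72.5 kcal/mol, becomes 69.4 kcal/mol with zero-point energy: the correction amounts to -3.1 kcal/mol. 162 steps counted for the class: a median correction of -3.3 kcal/mol, four in five between -4.6 kcal/mol and -2.2 kcal/mol; this step's correction lies inside that range. With 3.3 kcal/mol taken off, the electronic barrier met the barrier with zero-point energy within 1.3 kcal/mol in at least four of five counted steps; the same serves for a further step of the class. Here: 72.5 kcal/mol less 3.3 kcal/mol leaves 69.2 kcal/mol, against 69.4 kcal/mol computed: 0.2 kcal/mol apart, inside the margin.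

How often such an estimate holds was counted on some computed cases of the class; for further cases it may hold less often.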